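Let us start with what is drawn. The diene `[CH2:7]=[CH:6][C:9](=[CH2:8])F` carries a fluorine on C9, an inner carbon, and its two methylene ends are C7 and C8. The other molecule, `O=C/[CH:1]=[CH:4]/C(F)(F)F`, has the aldehyde group on C1 and the trifluoromethyl group on C4. C7-C1 forms and C8-C4 forms, so a six-membered carbocycle closes, `O=C[C@H:1]1[CH2:7][CH:6]=[C:9](F)[CH2:8][C@@H:4]1C(F)(F)F`. Within it C6-C9 rises to a double bond, while C1-C4, C6-C7 and C8-C9 drop to single bonds.

How high would we put the climb with no machine at hand? The forecaster reasoned that both groups on the alkene pull electron density away, so that the diene should give into an empty orbital of its partner. It thought that the fluorine would neither help nor hurt the diene much. The forecaster judged this an activated alkene meeting a middling diene and expected a barrier typical of that pairing. For the reaction energy it reasoned that trading two pi bonds for two single bonds should release the usual amount. It expected somewhat less than that, because the aldehyde and the trifluoromethyl group would end up on neighbouring saturated carbons.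

Before any value goes on the board we fix the convention: barriers are counted from the separated molecules; unless something else is named they are given in electronic energy, in the gas phase, at ωB97M-V/def2-TZVP//B3LYP-D3(BJ)/def2-SVP. For this saddle point we then write a barrier of 15.1 kcal/mol in electronic energy above the separated molecules at ωB97M-V/def2-TZVP//B3LYP-D3(BJ)/def2-SVP in the gas phase. On the height of the climb, the blind forecast of 19.0 kcal/mol for the barrier in electronic energy above the separated molecules at ωB97M-V/def2-TZVP//B3LYP-D3(BJ)/def2-SVP in the gas phase lies 3.9 kcal/mol over the calculated value. The blind forecast of -38.0 kcal/mol for the reaction energy in electronic energy between the separate, relaxed molecules of the two sides at ωB97M-V/def2-TZVP//B3LYP-D3(BJ)/def2-SVP in the gas phase lies 11.8 kcal/mol over the calculated value.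

Now we walk through the kinds of energy. With the vibrational ground level added, going from electronic energy to electronic energy with zero-point energy at B3LYP-D3(BJ)/def2-SVP in the gas phase raises the barrier, counted from the separated molecules, by 1.7 kcal/mol. Next, going from electronic energy to enthalpy at B3LYP-D3(BJ)/def2-SVP in the gas phase moves the barrier, counted from the separated molecules, by 0.8 kcal/mol, which counts as about the same. The free-energy step comes after that: going from electronic energy to free energy (harmonic, 1 atm) at B3LYP-D3(BJ)/def2-SVP in the gas phase raises the barrier, counted from the separated molecules, by 15.4 kcal/mol. Treating the soft vibrations in another way, the calculation yields a barrier of 31.0 kcal/mol in free energy (low modes after Grimme, 1 atm) above the separated molecules at ωB97M-V/def2-TZVP//B3LYP-D3(BJ)/def2-SVP in the gas phase. The standard state of a free energy for dissolved species is a fixed reference concentration of one mole per litre for each species, in place of a reference pressure. In that state we have a barrier of 29.1 kcal/mol in free energy (low modes after Grimme, 1 M) above the separated molecules at ωB97M-V/def2-TZVP//B3LYP-D3(BJ)/def2-SVP in the gas phase.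

Last, we keep the structures and change the method: on the geometries optimised at B3LYP-D3(BJ)/def2-SVP, the saddle point's and those of the minima on both sides, the barrier in electronic energy above the separated molecules in the gas phase comes to 7.3 kcal/mol at B3LYP-D3(BJ)/def2-SVP, 14.3 kcal/mol at ωB97X-D/6-311+G(d,p), 11.2 kcal/mol at ωB97X-D/def2-SVP, 16.1 kcal/mol at ωB97X-D/def2-TZVP and 15.1 kcal/mol at ωB97M-V/def2-TZVP.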